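Student: What happens at each atom in this step, and how far does its barrier depend on the calculation behind it?

Tutor: Let us read the groups on the reacting atoms off the reaction as drawn: `F[C:1]([CH:6]=[CH2:4])=[CH2:7].N#C[C:2]#[C:3]C#N>>N#C[C:2]1=[C:3](C#N)[CH2:7][C:1](F)=[CH:6][CH2:4]1`. As drawn, from left to right, this step is a Diels-Alder reaction with an alkyne as the dienophile. The diene `F[C:1]([CH:6]=[CH2:4])=[CH2:7]` has a chain of four carbons, running C7, C1, C6, C4. Its two ends, C7 and C4, are methylene ends. C1, the inner carbon next to C7, carries the fluorine atom, and C6, the inner carbon next to C4, carries one hydrogen. The double bonds of the diene are C1-C7 and C4-C6, and the single bond C6-C1 joins them. The alkyne `N#C[C:2]#[C:3]C#N` has a triple bond between C2 and C3. Each of these two carbons bears one cyano group, and neither bears a hydrogen.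

Now the changes. Two bonds form: C4-C2 and C7-C3. Each joins a methylene end of the diene to one carbon of the alkyne. C1-C7 drops to a single bond, and C4-C6 drops to a single bond as well. C6-C1 rises to a double bond. C2-C3 drops to a double bond. At the saddle point, the reacting atoms form a ring of six atoms.

The new feature of the product `N#C[C:2]1=[C:3](C#N)[CH2:7][C:1](F)=[CH:6][CH2:4]1` is its six-membered carbon ring. In it, C2 and C3 each bear a cyano group, C1 bears the fluorine atom, C6 bears one hydrogen, and C4 and C7 each bear two hydrogens.

On geometries from B3LYP-D3(BJ)/def2-SVP throughout: electronic energies in the gas phase, with barriers from the separated molecules. +1.4 kcal/mol: by so much this step's barrier moves from B3LYP-D3(BJ)/def2-SVP, 13.1 kcal/mol, to B3LYP-D3(BJ)/def2-TZVP, 14.5 kcal/mol. For that change the class's median is +2.5 kcal/mol over 78 steps computed alike; eight of ten lie between +1.6 kcal/mol and +3.1 kcal/mol; this step lies under the lower end of that span. The barrier at B3LYP-D3(BJ)/def2-SVP with the class's median added came within 0.9 kcal/mol of the barrier at B3LYP-D3(BJ)/def2-TZVP in eight of ten or more of these steps: allow for as much on a next step of the class. On this step itself 13.1 kcal/mol with the median added gives 15.6 kcal/mol, 1.1 kcal/mol from the 14.5 kcal/mol at B3LYP-D3(BJ)/def2-TZVP: outside that allowance; with nothing added the two barriers lie 1.4 kcal/mol apart; this step is one of the 78 steps counted.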